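`Clc1ccc([C@H:4]([CH2:7][CH:8]=[CH2:1])[CH:9]=[CH2:6])cc1>>Clc1ccc(/[CH:4]=[CH:9]/[CH2:6][CH2:1][CH:8]=[CH2:7])cc1`

`c1ccc(O[C@H:4]([CH2:7][CH:8]=[CH2:1])[CH:9]=[CH2:6])cc1>>c1ccc(O/[CH:4]=[CH:9]/[CH2:6][CH2:1][CH:8]=[CH2:7])cc1`

As drawn, from left to right, either reaction is a Cope rearrangement.

One thing separates the two structures: the group on C4. In the 4-chlorophenyl member, a benzene ring with chlorine para to the attachment point is bonded to C4 through a ring carbon; in the phenoxy member, an unsubstituted benzene ring is bonded to C4 through an oxygen atom. The rest of the reactant is shared. C4 is a stereocentre with one hydrogen, an allyl arm (C7, C8, C1) and a vinyl arm (C9, C6). These arms make up a six-carbon chain, C1, C8, C7, C4, C9, C6, with a double bond at each end. In both members, C1-C6 forms between the two chain ends and C7-C4 breaks in the middle of the chain. C1-C8 and C9-C6 drop to single bonds; C8-C7 and C4-C9 rise to double bonds. The changed group sits directly on C4, an atom that loses a bond, and stays there. Each product is an open chain: C7 is a terminal methylene, C1 and C6 are adjacent methylene carbons, and C4-C9 is a trans double bond with the changed group on C4.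

At 1.0 kcal/mol or less a gap counts as too close to call; no structure is optimised anew in the solvent model: the geometries are the gas-phase ones; either member's barrier starts from the reactant at its lowest located minimum; the kind of energy and the level stay the same throughout: electronic energy, at B3LYP-D3(BJ)/def2-SVP.

In the gas phase one finds a barrier of 27.9 kcal/mol for the 4-chlorophenyl member and of 31.8 kcal/mol for the phenoxy member: the two lie 3.9 kcal/mol apart, and the 4-chlorophenyl member has the lower barrier.

The barriers in a conductor-like polarizable continuum model of acetonitrile are 28.0 kcal/mol for the 4-chlorophenyl member and 31.9 kcal/mol for the phenoxy member; between the two lies a gap of 3.9 kcal/mol, the 4-chlorophenyl member being the lower.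

The barriers move by +0.1 kcal/mol for the 4-chlorophenyl member and by +0.1 kcal/mol for the phenoxy member between the gas phase and the conductor-like model of acetonitrile; the gap, the phenoxy member's barrier less the 4-chlorophenyl member's, stays at +3.9 kcal/mol: no move, to the tenth.

For the 249 pairs counted in this class, which 192 reactions make up, a barrier's move has a median size of 0.2 kcal/mol, a gap's move one of 0.3 kcal/mol, and eight of ten gaps move by no more than 0.5 kcal/mol; the order that is called in the gas phase, in 150 pairs, stands in the conductor-like model of acetonitrile in 144, is turned round in none and is too close to call in 6; this pair is among those counted.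

Should a further pair of this class come up, the gap in the gas phase carries over to the conductor-like model of acetonitrile as it is, within 0.5 kcal/mol in eight cases of ten; a barrier by itself moves by 0.2 kcal/mol in the median, no further than a gap (0.3 kcal/mol); these numbers are on the change of medium alone, not on how true the continuum model is.

The gap of this pair moves by 0.0 kcal/mol, which lies within the 0.5 kcal/mol of eight in ten; the order of the two holds, with the 4-chlorophenyl member the lower in the gas phase as in the conductor-like model of acetonitrile.

How often such an estimate holds was counted on some computed cases of the class; for further cases it may hold less often.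

Outside that comparison, for steps of this kind the more reliable ωB97M-V/def2-TZVP puts the gas-phase barrier about 7 kcal/mol higher than B3LYP-D3(BJ)/def2-SVP does.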